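`Cl[C:9]1=[CH:3]C[CH:6]=[CH:1]1.O=C[C:2](Cl)=[CH2:8]`

Let us start with the bonds. Two new bonds have to be made: C3-C2 forms and C6-C8 forms. Nothing has to be cut outright. Inside the five-membered ring of `Cl[C:9]1=[CH:3]C[CH:6]=[CH:1]1`, C3-C9 drops to a single bond and C1-C6 drops to a single bond, while C9-C1 between them rises to a double bond. In the other molecule, `O=C[C:2](Cl)=[CH2:8]`, C2-C8 drops to a single bond. C9 carries a chlorine, C2 carries a chlorine and the aldehyde group, and C8 is a plain methylene end. We write the whole step as `Cl[C:9]1=[CH:3]C[CH:6]=[CH:1]1.O=C[C:2](Cl)=[CH2:8]>>O=C[C@:2]1(Cl)[C@H:3]2C[C@H:6]([CH:1]=[C:9]2Cl)[CH2:8]1`, and the product `O=C[C@@:2]1(Cl)[CH2:8][C@H:6]2[CH:1]=[C:9](Cl)[C@@H:3]1C2` is a bicycle in which C2 has become a quaternary stereocentre.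

At the saddle point the reacting atoms C3, C9, C1, C6, C8 and C2 form a ring of six atoms, and the arrangement that was located is endo, with the aldehyde partner s-cis.

Now we need an energy, and with it a convention: the level is B3LYP-D3(BJ)/def2-SVP in the gas phase and the energies are given in electronic energy, unless something else is named; a barrier is counted from the separated molecules. The saddle point and the minima on both sides were optimised at that level only. At each of the other levels we have single points on those same structures.

What is open, then? How many kcal/mol lie between the barrier at the geometry's own level and the barrier at each of the three other levels? Which way does each shift go? And what does a barrier for this one saddle point amount to at each level?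

We take the shifts before the barriers themselves, and we keep the order of the names. We stay with the same functional and exchange the basis set: set against B3LYP-D3(BJ)/def2-SVP, B3LYP-D3(BJ)/def2-TZVP//B3LYP-D3(BJ)/def2-SVP raises the barrier, counted from the separated molecules, by 4.3 kcal/mol, both in electronic energy in the gas phase. Next we turn to the second functional with its Pople-type basis set: set against B3LYP-D3(BJ)/def2-SVP, M06-2X/6-31G(d)//B3LYP-D3(BJ)/def2-SVP raises the barrier, counted from the separated molecules, by 3.2 kcal/mol, both in electronic energy in the gas phase. Then we keep that functional and take the triple-zeta basis set: set against B3LYP-D3(BJ)/def2-SVP, M06-2X/def2-TZVP//B3LYP-D3(BJ)/def2-SVP raises the barrier, counted from the separated molecules, by 6.4 kcal/mol, both in electronic energy in the gas phase.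

With the three shifts on the board, we can write the barriers under them in the same order of levels: on the geometries optimised at B3LYP-D3(BJ)/def2-SVP, the saddle point's and those of the minima on both sides, the barrier in electronic energy above the separated molecules in the gas phase comes to 5.2 kcal/mol at B3LYP-D3(BJ)/def2-SVP, 9.5 kcal/mol at B3LYP-D3(BJ)/def2-TZVP, 8.4 kcal/mol at M06-2X/6-31G(d) and 11.6 kcal/mol at M06-2X/def2-TZVP.

The reaction energies get a corner of the board to themselves. How does the energy of `O=C[C@@]1(Cl)C[C@H]2C=C(Cl)[C@@H]1C2` stand against the two separate reactants at each level? At the geometry's own level we find a reaction energy in electronic energy between the separate, relaxed molecules of the two sides at B3LYP-D3(BJ)/def2-SVP in the gas phase that comes to -29.8 kcal/mol. The same functional with the other basis set yields a reaction energy in electronic energy between the separate, relaxed molecules of the two sides at B3LYP-D3(BJ)/def2-TZVP//B3LYP-D3(BJ)/def2-SVP in the gas phase that comes to -22.3 kcal/mol. For the second functional we write down a reaction energy in electronic energy between the separate, relaxed molecules of the two sides at M06-2X/6-31G(d)//B3LYP-D3(BJ)/def2-SVP in the gas phase that comes to -34.5 kcal/mol. The fourth entry is a reaction energy in electronic energy between the separate, relaxed molecules of the two sides at M06-2X/def2-TZVP//B3LYP-D3(BJ)/def2-SVP in the gas phase that comes to -28.4 kcal/mol.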